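Two bonds have to form in the step `FC(F)[C:6]#[N+:7][S-:8].C[C:2](C)=[N:5]C1CC1>>C[C:2]1(C)[S:8][N:7]=[C:6](C(F)F)[N:5]1C1CC1`: C6-N5 and S8-C2. Nothing breaks outright as drawn. C6-N7 is drawn triple on the left and double on the right. N5-C2 drops to a single bond.

The step drawn here, read from left to right, is a 1,3-dipolar cycloaddition of a nitrile sulfide to an imine.

Partner A is `FC(F)[C:6]#[N+:7][S-:8]`, which bears C6, N7 and S8, and partner B is `C[C:2](C)=[N:5]C1CC1`, which bears C2 and N5. C6 and S8 are the two ends of the chain in partner A, joined through N7; C2 and N5 are the two atoms of the double bond in partner B. C6 carries the difluoromethyl group, C2 carries two methyl groups, and N5 carries the cyclopropyl ring. N7 bears the formal positive charge and S8 the formal negative one. Do the two new bonds grow at one pace, which partner gives electrons, and how high is the climb?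

How far apart are the reacting atoms at the saddle point? The optimised structure has 2.00 Å for C6-N5 and 3.19 Å for S8-C2 at the transition state. In the finished ring stand C6-N5 at 1.39 Å at the product end of the path and S8-C2 at 1.87 Å.

Which of the two new bonds has come further? Here the charges are IAO charges and the bond orders are of Wiberg's kind, in the IAO basis, at B3LYP-D3(BJ)/def2-SVP. The bond order of C6-N5 at the transition state, 0.34, is larger than that of S8-C2, 0.10. C6-N5 has made 30% of its change in bond order at the transition state, and S8-C2 has made 11% of its change in bond order. At the transition state, C6-N5 is further along than S8-C2, with a synchronicity of 0.53 at the transition state.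

And the two multiple bonds of the starting molecules? The same structure carries a C6-N7 bond order of 2.17 at the transition state and an N5-C2 bond order of 1.69.

Where on the path does this saddle point lie? The transition state is early, and the two forming bonds have made 21% of their change in bond order on average at the transition state.

Which partner gives electrons on the way there? Partner B has given up 0.20 e of charge at the transition state, and partner A has taken up 0.20 e of charge at the transition state. Among the frontier orbitals, the gap from the HOMO of partner B to the LUMO of partner A at B3LYP-D3(BJ)/def2-SVP, 5.1 eV, is smaller than the gap from the HOMO of partner A to the LUMO of partner B at B3LYP-D3(BJ)/def2-SVP, 6.8 eV.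

What does it cost to bend each molecule into shape? For the energies, unless the sentence names something else, read every energy as free energy (harmonic, 1 M) at PBE0-D3(BJ)/def2-TZVP on geometries from B3LYP-D3(BJ)/def2-SVP in the gas phase and every barrier as measured from the separated molecules. The bending comes at a price: the electronic distortion energy of partner A at B3LYP-D3(BJ)/def2-SVP in the gas phase, 13.0 kcal/mol, is larger than that of partner B, 3.8 kcal/mol. Set against it stands an electronic interaction energy of -21.0 kcal/mol between the two distorted partners at the transition state at B3LYP-D3(BJ)/def2-SVP in the gas phase.

How high is the climb itself? The calculation gives a barrier of 11.6 kcal/mol in free energy (harmonic, 1 M) above the separated molecules at PBE0-D3(BJ)/def2-TZVP//B3LYP-D3(BJ)/def2-SVP in the gas phase.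

Where does the step end? The ring closes the step with a reaction energy that comes to -34.7 kcal/mol in free energy (harmonic, 1 M) between the separate, relaxed molecules of the two sides at PBE0-D3(BJ)/def2-TZVP//B3LYP-D3(BJ)/def2-SVP in the gas phase.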